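`FC(F)[C:6]#[N+:9][S-:3].C1CC[C:1](=[O:4])C1`

A difluoromethyl group sits on C6, the carbon end of the nitrile sulfide, and two ring methylene groups flank C1, the carbonyl carbon of cyclopentanone: `FC(F)[C:6]#[N+:9][S-:3].C1CC[C:1](=[O:4])C1>>FC(F)[C:6]1=[N:9][S:3][C:1]2(CCCC2)[O:4]1`. As drawn, from left to right, this step is a 1,3-dipolar cycloaddition of a nitrile sulfide to a carbonyl group. In the nitrile sulfide the reacting atoms form the chain C6, N9, S3, with a triple bond between C6 and N9. As drawn, N9 bears a formal positive charge and S3 a formal negative charge, and the molecule as a whole is neutral. S3 is terminal, with N9 as its one neighbour. N9 carries no substituent. The one further neighbour of C6 is the carbon of the difluoromethyl group, which holds two fluorine atoms and one hydrogen. The partner is a five-membered carbocycle made up of C1 and four unsubstituted methylene groups. C1 has a double bond to O4, which is terminal as well, and C1 carries no hydrogen. Each molecule thus offers two ends: C6 and S3 in the nitrile sulfide, C1 and O4 in the ketone. The drawn product joins O4 to C6 and C1 to S3. The new bond C6-O4 forms at one end of the chain, and the new bond S3-C1 forms at the other end, in the same step. Two bonds form and none breaks. C6-N9 drops to a double bond, and O4-C1 drops to a single bond. New in the product is a five-membered ring of C6, N9, S3, C1 and O4, free of formal charges. C1 now bears S3 and O4 along with its two ring methylene groups, and it is the spiro atom shared by the new ring and the cyclopentane ring. C6 now bears O4 beside the difluoromethyl group and its double bond to N9.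

B3LYP-D3(BJ)/def2-SVP for energies, geometries and harmonic frequencies alike, ideal gases at 298.15 K and 1 atm each; in this class two molecules meet at the saddle point, and barriers count from the separated molecules. From electronic to Gibbs free energy a barrier adds three changes: zero-point energy, thermal enthalpy, and entropy times minus the temperature. This reaction's barrier: 3.5 kcal/mol in electronic energy, 16.6 kcal/mol in free energy; the correction is +13.1 kcal/mol. The entropy term alone comes to +12.4 kcal/mol: at the saddle point two molecules move as one unit, and free motion has turned into vibration. In the 42 reactions counted for this class the median correction is +13.8 kcal/mol, four in five from +12.3 kcal/mol to +15.1 kcal/mol; here it lies inside that range. For a further reaction of the class: its electronic barrier plus 13.8 kcal/mol, margin 1.5 kcal/mol: enough in at least four of five counted reactions. 3.5 kcal/mol plus 13.8 kcal/mol makes 17.3 kcal/mol; computed: 16.6 kcal/mol; the gap, 0.7 kcal/mol, lies inside the margin.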